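`Cc1ccc(C[S@H+:6][SiH2-:4])cc1`

Look at the reacting atoms, and at what you can read off the drawing: S6 carries H6 and a benzyl group, whose ring bears a methyl group para to the benzyl carbon, and Si4, bonded to S6, has two further hydrogens of its own. The step as drawn is `Cc1ccc(C[S@H+:6][SiH2-:4])cc1>>Cc1ccc(C[S:6][SiH3:4])cc1`. As drawn, from left to right, this step is a shift of a hydrogen from sulfur to silicon in the Lewis adduct of a silylene with a single thiol molecule, the second half of the insertion into the S-H bond, computed in the gas phase. What stands on each side? On the left you have one molecule, the adduct, with a formal plus charge on S6 and a formal minus charge on Si4, so it is neutral overall. On the right you again have one molecule, a sulfide with a silyl group on S6, and you find no formal charges in it. Both sides hold the same atoms, and the two molecules are isomers. Which bond is new on the right? Si4-H6 forms, and Si4 bears three hydrogens in the product. Which bond is gone? S6-H6 breaks. What else can you see at S6? It is drawn as a stereocentre on the left, with a chirality mark, and on the right that mark is absent.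

In this class one molecule becomes another; a reaction energy here is the product side's energy less the reactant side's, taken between the reactant and the product, each at its lowest located minimum; everything here is at B3LYP-D3(BJ)/def2-SVP in the gas phase, the geometries and harmonic frequencies too; 298.15 K, every species an ideal gas at 1 atm; the entropy term means minus the temperature times the entropy of the product side less that of the reactant side, so lost entropy shows as a plus. This step's reaction energy is -43.5 kcal/mol in electronic energy and -43.1 kcal/mol in free energy: a correction of +0.4 kcal/mol. The correction splits into +0.5 kcal/mol from zero-point energy and thermal enthalpy and -0.1 kcal/mol from the entropy term. Across all classes, over 17,607 computed steps in which one molecule becomes another (none larger than 26 non-hydrogen atoms), the corrections centre on a median of +0.1 kcal/mol, with four in five between -1.6 kcal/mol and +3.1 kcal/mol; for any such step of a class not counted here the rule by the count of molecules lets the electronic reaction energy stand as the estimate; margin 3.0 kcal/mol. Within the class, over 141 counted steps, the correction has its median at +1.3 kcal/mol; +0.5 kcal/mol to +2.2 kcal/mol holds four of five; the step told here stands under that range. The class's own rule puts the reaction energy in free energy of a further step of the class at its electronic reaction energy plus 1.3 kcal/mol, margin 0.9 kcal/mol, and at least four in five of the counted corrections lie that near the median; it is the correction's spread that the margin measures: how accurate the reaction energy is at this level is another matter; a class whose margin is over half of its median (0.9 kcal/mol on 1.3 kcal/mol) settles the correction's sign in four cases of five and leaves its size between +0.5 kcal/mol and +2.2 kcal/mol: the sign carries over, the amount does not. Here the rule by the count of molecules leaves -43.5 kcal/mol as it stands, and the calculation gives -43.1 kcal/mol: a gap of 0.4 kcal/mol, inside that rule's margin of 3.0 kcal/mol. The class's rule on this step: -43.5 kcal/mol plus 1.3 kcal/mol gives -42.2 kcal/mol, which lies 0.9 kcal/mol from the computed -43.1 kcal/mol, inside the class's margin of 0.9 kcal/mol; here the rule by the count of molecules comes nearer; a step beyond the end of the class's range that lies nearer the median can still lie inside the class's margin, which is that range's longer side.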